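`C[C:5](=[O:7])[C:10](c1cccnc1)=[C:8]=[O:3].[CH:2]#[CH:4]`

C5 carries a methyl group and is double-bonded to O7. Next to it stands C10, which carries a pyridine ring and is double-bonded to C8. C8 in turn is double-bonded to O3, so the chain from O7 to O3 runs through C5, C10 and C8. The other partner is acetylene, whose carbons C2 and C4 each bear one hydrogen and share a triple bond. The reaction as drawn is `C[C:5](=[O:7])[C:10](c1cccnc1)=[C:8]=[O:3].[CH:2]#[CH:4]>>C[c:5]1[o:7][cH:2][cH:4][c:8](=[O:3])[c:10]1-c1cccnc1`. The step drawn here, read from left to right, is a [4+2] cycloaddition of an alpha-oxoketene with an alkyne to a 4H-pyran-4-one.

Which bonds must form? O7-C2 and C8-C4 are the two new bonds. The drawn product holds a six-membered ring with one ring oxygen. The methyl group stays on C5 and the pyridine ring stays on C10.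

What might one expect of these two bonds? From the structures one would expect the two ends of the chain to be very unequal. The forecaster reasoned that C8 would be a strongly electrophilic and exposed ketene carbon. It expected C4 to engage C8 readily. The forecaster argued that O7 would have to act as a nucleophile toward C2 and that this bond would trail. The forecaster concluded that C8-C4 would change before O7-C2. The forecaster reasoned that cyclic overlap would be maintained throughout and that the path would run in one stage.

What of the height of the barrier and its place? The forecaster thought that acetylene would be a poor partner with a short, strong pi bond. It expected a raised barrier for that reason. The forecaster judged that such a partner and a highly stabilised product would put the transition state at the middle of the coordinate.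

Now the path itself. Barriers are counted from the complex of the two partners; unless something else is named they are given in electronic energy, in the gas phase, at B3LYP-D3(BJ)/def2-SVP. Bond orders are Wiberg bond orders in the IAO basis and charges are IAO charges. Take O7-C2 and C8-C4: at 3% of the stretch of the path in which the bonds change the electronic energy at B3LYP-D3(BJ)/def2-SVP in the gas phase is 14.5 kcal/mol above the complex of the two partners, with O7-C2 at 2.41 Å (bond order 0.05), C8-C4 at 2.45 Å (0.09).

Where does the transition state lie? The transition state lies at 32% of the stretch of the path in which the bonds change. The blind forecast that the transition state would be central does not hold: the two forming bonds have made 24% of their change in bond order at the transition state, on average: by that measure (under 40% early, over 60% late) it is early; where it lies on the way, in per cent of the stretch, is another measure.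

How high does it stand? The climb comes out as a barrier of 26.9 kcal/mol in electronic energy above the complex of the two partners at ωB97M-V/def2-TZVP//B3LYP-D3(BJ)/def2-SVP in the gas phase, beside a barrier of 20.9 kcal/mol in electronic energy above the complex of the two partners at B3LYP-D3(BJ)/def2-SVP in the gas phase. The blind forecast of 28.0 kcal/mol for the barrier in electronic energy above the complex of the two partners at B3LYP-D3(BJ)/def2-SVP in the gas phase was 7.1 kcal/mol too high.

Do O7-C2 and C8-C4 change together or one after the other? O7-C2 is half changed at 57% of the stretch of the path in which the bonds change, and C8-C4 is half changed at 45% of that stretch. Concerning the sequence, the blind forecast that C8-C4 would change before O7-C2 along the path has the numbers leaning in its favour: they put C8-C4 ahead, though not by enough on every measure for a firm call. The forecast that the path would run in one stage holds: the path runs in one stage.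

For O7-C2 and C8-C4 once more, at 75% of the stretch of the path in which the bonds change the electronic energy at B3LYP-D3(BJ)/def2-SVP in the gas phase is 15.8 kcal/mol below the complex of the two partners, with O7-C2 at 1.75 Å (bond order 0.79), C8-C4 at 1.60 Å (0.92). The point at 75% of that stretch is not the path's end: its energy stands 46.9 kcal/mol above the minimum at the product end of the path. The calculation gives a -62.7 kcal/mol reaction energy in electronic energy between the minima at the two ends of the path at B3LYP-D3(BJ)/def2-SVP in the gas phase.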